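The forecaster's first look fell on the reaction as drawn: `C1CCCC1[C@@](CC[N:4]1CCCCC1)(O)c1ccccc1.C([CH2:1][Br:7])=C>>[C@@](c1ccccc1)(O)(CC[N+:4]1(CCCCC1)[CH2:1]C=C)C1CCCC1.[Br-:7]`. The forecaster reasoned that the nitrogen N4 would attack C1 from the back side and expel bromide in a single act.

As drawn, the step is an SN2 attack on an alkyl halide by a tertiary amine.

What should such a step cost? The forecaster reasoned that the transition state would have to pay for much of the separation of charge. The forecaster expected that to make the step more demanding, even with bromide as a good leaving group. The forecaster thought the neighbouring double bond should lower the barrier compared with a simple alkyl bromide. The forecaster judged that C1 would be easy to reach as a primary carbon. The forecaster expected contact between the large substrate and the allyl bromide to lower the transition state as well. The forecaster thought an internal link from the hydroxyl group to the nitrogen lone pair would have to be given up at some cost. The forecaster reasoned that the oxygen could then help the developing ammonium centre. The forecaster concluded that these effects would roughly offset each other, and it guessed one figure for the barrier.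

How long should the two changing bonds be at the transition state? The forecaster expected C1-Br7 to be stretched clearly beyond its normal length. The forecaster expected N4-C1 to be fairly short, in a charge-separated structure.

What is the barrier? Energies and geometries rest on OrbMol v2 (a neural network potential). Barriers start from the separated molecules, in gas-phase electronic energy, where nothing else is named. The calculation gives the step a 14.0 kcal/mol barrier. The blind forecast of 13.0 kcal/mol for the barrier proved 1.0 kcal/mol too low. The barrier comes from a single starting conformer.

How do the three reacting atoms line up? They stand with N4-C1-Br7 at 161° at the saddle point.

How much bonding do the two changing bonds carry? GFN2-xTB yielded both the charges and the Wiberg bond orders. The computed structure shows N4-C1 with a bond order of 0.31 at the transition state, beside C1-Br7 with a bond order of 0.48.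

What of the new bond? The product has an N4-C1 separation of 1.52 Å at the end of the path, set beside an N4-C1 separation of 2.06 Å at the transition state. The forecast of 2.09 Å for N4-C1 ended up 0.03 Å too long.

And the bond that is lost? The allyl bromide has a C1-Br7 separation of 1.96 Å in the path's first minimum, which stands against a C1-Br7 distance of 2.53 Å at the saddle point. The guess of 2.50 Å for C1-Br7 proved 0.03 Å too short. The potential imitates ωB97M-V in def2-TZVPD.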